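`Br[C:9]#[N+:1][O-:2].C/[CH:6]=[N:7]/c1ccc(Cl)cc1`

One position changes in this series: the group on C9, the carbon joined to N1 in the smaller of the two reactants. Five groups are tried there: bromo, chloro, trifluoromethyl, methyl and vinyl. The other molecule stays the same throughout: `C/[CH:6]=[N:7]/c1ccc(Cl)cc1`, with C6 and N7 doubly bonded, a methyl group on C6 and a chlorine-bearing benzene ring on N7.

What do all five members share? The bromo member serves as the drawing: `Br[C:9]#[N+:1][O-:2].C/[CH:6]=[N:7]/c1ccc(Cl)cc1>>C[C@H:6]1[O:2][N:1]=[C:9](Br)[N:7]1c1ccc(Cl)cc1`. Two bonds form, C9-N7 and O2-C6. C9-N1 drops to a double bond, and N7-C6 drops to a single bond. The formal charges on N1 and O2 are gone in the drawn product, `C[C@H:6]1[O:2][N:1]=[C:9](Br)[N:7]1c1ccc(Cl)cc1`, a neutral ring of five atoms in which O2 is joined to N1 and C6, and C9 is joined to N1 and N7. At the transition state the reacting atoms C9, N1, O2, C6 and N7 form a ring of five atoms, in every member.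

Where does the difference sit? It sits directly on a reacting atom: C9 carries the varied group both before and after the reaction, and C9 is the atom that takes up the new bond to N7. The far end of the reacting chain, O2, carries the same atoms in every member, and so does the whole of the other molecule.

How do the groups sort as drawn? The atom bound to C9 gives two sets. In `[O-][N+]#CBr` and `[O-][N+]#CCl` it is a halogen atom, bromine or chlorine, with nothing further attached. In `[O-][N+]#CC(F)(F)F`, `CC#[N+][O-]` and `C=CC#[N+][O-]` it is a carbon. That carbon bears three fluorine atoms in the trifluoromethyl member and three hydrogen atoms in the methyl member, and in the vinyl member it is part of a carbon-carbon double bond.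

How high is the climb to the transition state in each member? What follows is electronic energy at ωB97M-V/def2-TZVP on geometries from B3LYP-D3(BJ)/def2-SVP in the gas phase wherever nothing else is named, with each barrier counted from the separated molecules. For the two members with a halogen on C9, the barrier in electronic energy above the separated molecules at ωB97M-V/def2-TZVP//B3LYP-D3(BJ)/def2-SVP in the gas phase for the bromo member, 7.3 kcal/mol, is higher than that for the chloro member, 5.7 kcal/mol. Among the members bound through carbon, the barrier in electronic energy above the separated molecules at ωB97M-V/def2-TZVP//B3LYP-D3(BJ)/def2-SVP in the gas phase for the methyl member, 8.8 kcal/mol, is higher than that for the trifluoromethyl member, 7.2 kcal/mol. The remaining member comes out with a 7.9 kcal/mol barrier in electronic energy above the separated molecules at ωB97M-V/def2-TZVP//B3LYP-D3(BJ)/def2-SVP in the gas phase for the vinyl member. Over all five, the calculation spans a range of 3.1 kcal/mol between the lowest and the highest value of the barrier in electronic energy above the separated molecules at ωB97M-V/def2-TZVP//B3LYP-D3(BJ)/def2-SVP in the gas phase in the series.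

Where on the path does the saddle point lie? By bond order is meant the Wiberg bond order in the IAO basis, at B3LYP-D3(BJ)/def2-SVP. In the optimised structures, the transition state is early in all five members.

How evenly do the two new bonds take shape at that point? Each member has one number for this, its synchronicity. In rising order of the synchronicity at the transition state: the trifluoromethyl member, 0.45; the chloro member, 0.71, and the bromo member, 0.72, and the vinyl member, 0.72, about the same; the methyl member, 0.82.

The trifluoromethyl member can be read bond by bond. C9-N7 has made 32% of its change in bond order at the transition state of the trifluoromethyl member, and O2-C6 has made 9% of its change in bond order. Placed side by side, at the transition state of the trifluoromethyl member, O2-C6 is less advanced than C9-N7.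

One quantity remains, the energy between the two sides of the drawn reaction: the separate reactants on one side, the ring of five atoms on the other. In rising order of the reaction energy in electronic energy between the separate, relaxed molecules of the two sides at ωB97M-V/def2-TZVP//B3LYP-D3(BJ)/def2-SVP in the gas phase: the chloro member, -52.7 kcal/mol; the bromo member, -49.4 kcal/mol; the trifluoromethyl member, -46.8 kcal/mol; the vinyl member, -44.2 kcal/mol, and the methyl member, -43.7 kcal/mol, about the same.

Does the reaction energy go along with the barrier here?

Among the five members, in every pair that differs in both, the lower barrier in electronic energy above the separated molecules at ωB97M-V/def2-TZVP//B3LYP-D3(BJ)/def2-SVP in the gas phase goes with the lower reaction energy between the separate, relaxed molecules of the two sides.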